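Look first at what sits where in `c1ccc(-c2c[c:8]([O:5][CH2:9][CH:2]=[CH2:3])[cH:4][cH:7][cH:11]2)nc1>>C1=C(c2ccccn2)[CH:11]=[CH:7][C@H:4]([CH2:3][CH:2]=[CH2:9])[C:8]1=[O:5]`. On the left, O5 links the ring carbon C8 to the methylene end C9 of an allyl group, whose other end C3 is a terminal alkene carbon. C4 stands next to C8 and carries only a hydrogen, and the pyridyl ring sits on a ring carbon that touches neither C8 nor C4. On the right, C4 holds the allyl group through C3, and C8 is a ketone carbon.

The step drawn here, read from left to right, is a Claisen-type [3,3]-sigmatropic rearrangement of an allyl vinyl or allyl aryl ether, sulfide or amine.

The drawing tells which bonds change. C4-C3 forms and O5-C9 breaks. C8-O5 rises to a double bond, and so does C9-C2, while C2-C3 drops to a single bond. In the ring, C4-C8 and C4-C7 drop to single bonds and C7-C11 rises to a double bond.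

The forecaster reasoned that the ring must give up its aromatic character at the saddle point. It expected a boat arrangement to sit above a chair arrangement. For the end of the step, the forecaster reasoned that the lost ring conjugation would be roughly balanced by the new carbonyl and by a carbon-carbon bond replacing a carbon-oxygen bond that it mistook for the weaker of the two, though a carbon-oxygen single bond is typically about as strong or slightly stronger. It expected conjugation from the pyridyl ring to tip the product below the reactant.

One convention governs what comes next: the setting, unless another is named: electronic energy, ωB97M-V/def2-TZVP//B3LYP-D3(BJ)/def2-SVP, the gas phase, with a barrier measured from the reactant at its lowest located minimum. The saddle point in the calculation is a boat, with the six atoms of the ring lying roughly as in the boat form of cyclohexane. Over that saddle point the step faces a barrier that comes to 45.0 kcal/mol in electronic energy above the reactant at its lowest located minimum at ωB97M-V/def2-TZVP//B3LYP-D3(BJ)/def2-SVP in the gas phase. The blind forecast of 38.0 kcal/mol for the barrier in electronic energy above the reactant at its lowest located minimum at ωB97M-V/def2-TZVP//B3LYP-D3(BJ)/def2-SVP in the gas phase lies 7.0 kcal/mol under the calculated value.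

The same saddle point can be quoted in other kinds of energy. Next comes a barrier that comes to 43.2 kcal/mol in electronic energy with zero-point energy above the reactant at its lowest located minimum at ωB97M-V/def2-TZVP//B3LYP-D3(BJ)/def2-SVP in the gas phase. One rung on stands a barrier that comes to 42.9 kcal/mol in enthalpy above the reactant at its lowest located minimum at ωB97M-V/def2-TZVP//B3LYP-D3(BJ)/def2-SVP in the gas phase. The following rung is a barrier that comes to 44.0 kcal/mol in free energy (harmonic, 1 atm) above the reactant at its lowest located minimum at ωB97M-V/def2-TZVP//B3LYP-D3(BJ)/def2-SVP in the gas phase. With the low modes treated the other way, the step shows a barrier that comes to 43.6 kcal/mol in free energy (low modes after Grimme, 1 atm) above the reactant at its lowest located minimum at ωB97M-V/def2-TZVP//B3LYP-D3(BJ)/def2-SVP in the gas phase.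

The standard state says at what pressure or concentration a species is counted when its free energy is quoted. The concentration scale gives a barrier that comes to 44.0 kcal/mol in free energy (harmonic, 1 M) above the reactant at its lowest located minimum at ωB97M-V/def2-TZVP//B3LYP-D3(BJ)/def2-SVP in the gas phase. Its partner for the low modes is a barrier that comes to 43.6 kcal/mol in free energy (low modes after Grimme, 1 M) above the reactant at its lowest located minimum at ωB97M-V/def2-TZVP//B3LYP-D3(BJ)/def2-SVP in the gas phase.

From where is the count taken? The minimum at the reactant end of the path is a starting point of its own. Counted from it, the step shows a barrier that comes to 44.0 kcal/mol in electronic energy above the minimum at the reactant end of the path at ωB97M-V/def2-TZVP//B3LYP-D3(BJ)/def2-SVP in the gas phase.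

Where does the step lead? The path shows a reaction energy of 10.8 kcal/mol in electronic energy between the minima at the two ends of the path at B3LYP-D3(BJ)/def2-SVP in the gas phase. The calculation gives a reaction energy of 9.5 kcal/mol in electronic energy between the minima at the two ends of the path at ωB97M-V/def2-TZVP//B3LYP-D3(BJ)/def2-SVP in the gas phase. The step has a reaction energy of 8.8 kcal/mol in electronic energy between the reactant and the product, each at its lowest located minimum at ωB97M-V/def2-TZVP//B3LYP-D3(BJ)/def2-SVP in the gas phase. Concerning the end point, the blind forecast of -3.0 kcal/mol for the reaction energy in electronic energy between the reactant and the product, each at its lowest located minimum at ωB97M-V/def2-TZVP//B3LYP-D3(BJ)/def2-SVP in the gas phase lies 11.8 kcal/mol under the calculated value.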